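Bonds to make and break in `C[C:3]#[N+:1][N-:6][C:4](C(F)F)=[CH2:7]>>C[C:3]1=[N:1][N:6]=[C:4](C(F)F)[CH2:7]1`: C3-C7 forms, and no bond is drawn as breaking. The rest is a reshuffling of multiple bonds. C4-C7 drops to a single bond, N6-C4 rises to a double bond, and C3-N1, drawn triple on the left, is drawn double on the right. C3 carries the methyl group, C4 carries the difluoromethyl group, and C7 is the methylene end of the vinyl unit. In the reactant, N1 bears a formal plus charge and N6 a formal minus charge; the product is drawn neutral. The product holds a five-membered ring.

As drawn, from left to right, this step is a 1,5-electrocyclisation of an N-vinyl nitrile imine.

Questions for later me: how high is the saddle point on the way to the ring, and how many different numbers can correctly be called its barrier? Which kind of energy moves the number, and by how much?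

From here on, energies are given in electronic energy at ωB97M-V/def2-TZVP//B3LYP-D3(BJ)/def2-SVP in the gas phase, unless something else is named, and a barrier is counted from the reactant at its lowest located minimum. The calculation finds a barrier of 15.5 kcal/mol in electronic energy above the reactant at its lowest located minimum at ωB97M-V/def2-TZVP//B3LYP-D3(BJ)/def2-SVP in the gas phase for closing C3-C7.

Now the vibrations enter. With zero-point energy counted at both ends of the climb, the saddle point comes out at a barrier of 14.7 kcal/mol in electronic energy with zero-point energy above the reactant at its lowest located minimum at ωB97M-V/def2-TZVP//B3LYP-D3(BJ)/def2-SVP in the gas phase. Going from electronic energy to electronic energy with zero-point energy at B3LYP-D3(BJ)/def2-SVP in the gas phase moves the barrier, counted from the reactant at its lowest located minimum, by 0.8 kcal/mol, which counts as about the same.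

Thermal terms are the next stop. Enthalpy places the saddle point at a barrier of 14.1 kcal/mol in enthalpy above the reactant at its lowest located minimum at ωB97M-V/def2-TZVP//B3LYP-D3(BJ)/def2-SVP in the gas phase. Going from electronic energy to enthalpy at B3LYP-D3(BJ)/def2-SVP in the gas phase lowers the barrier, counted from the reactant at its lowest located minimum, by 1.4 kcal/mol.

Then comes free energy, where the harmonic treatment yields a barrier of 15.2 kcal/mol in free energy (harmonic, 1 atm) above the reactant at its lowest located minimum at ωB97M-V/def2-TZVP//B3LYP-D3(BJ)/def2-SVP in the gas phase. Going from electronic energy to free energy (harmonic, 1 atm) at B3LYP-D3(BJ)/def2-SVP in the gas phase moves the barrier, counted from the reactant at its lowest located minimum, by 0.3 kcal/mol, which counts as about the same.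

What about the low modes? Treating them after Grimme yields a barrier of 15.2 kcal/mol in free energy (low modes after Grimme, 1 atm) above the reactant at its lowest located minimum at ωB97M-V/def2-TZVP//B3LYP-D3(BJ)/def2-SVP in the gas phase.

The final knob is the standard state. For dissolved species, the standard state of a free energy is the fixed concentration at which every species is counted. Harmonic modes with that reference come to a barrier of 15.2 kcal/mol in free energy (harmonic, 1 M) above the reactant at its lowest located minimum at ωB97M-V/def2-TZVP//B3LYP-D3(BJ)/def2-SVP in the gas phase. Grimme's low modes with that reference come to a barrier of 15.2 kcal/mol in free energy (low modes after Grimme, 1 M) above the reactant at its lowest located minimum at ωB97M-V/def2-TZVP//B3LYP-D3(BJ)/def2-SVP in the gas phase.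

Where does the step lead once the ring is closed?

The step shows a -49.6 kcal/mol reaction energy in electronic energy between the minima at the two ends of the path at ωB97M-V/def2-TZVP//B3LYP-D3(BJ)/def2-SVP in the gas phase.

The step has a -38.6 kcal/mol reaction energy in electronic energy between the minima at the two ends of the path at B3LYP-D3(BJ)/def2-SVP in the gas phase.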